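`[BH3-:5][NH3+:9].C/[N:8]=[CH:4]/c1cccc(Cl)c1`

The bonds to make are H9-N8 and H5-C4, the bonds to break are H9-N9 and B5-H5, and you can read all four off the reaction as drawn: `[BH3-:5][NH3+:9].C/[N:8]=[CH:4]/c1cccc(Cl)c1>>[BH2:5][NH2:9].C[NH:8][CH2:4]c1cccc(Cl)c1`. Start on the left. Ammonia-borane, `[BH3-:5][NH3+:9]`, holds B5 and N9 joined to each other, each with three hydrogens, and the drawing puts a formal minus on B5 and a formal plus on N9. Two of those hydrogens are named after the atoms they start on: H5 on B5 and H9 on N9. And its partner? That is the imine `C/[N:8]=[CH:4]/c1cccc(Cl)c1`, where C4 and N8 share a double bond. N8 bears a methyl group, and C4 bears one hydrogen and a benzene ring with chlorine at the meta position.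

So what happens to the imine? H9 leaves N9 and ends on N8, while H5 leaves B5 and ends on C4. C4-N8 drops to a single bond. You now have the amine `C[NH:8][CH2:4]c1cccc(Cl)c1`, in which N8 carries a hydrogen and the methyl group and C4 carries two hydrogens beside the ring. What is left of ammonia-borane? B5 and N9 now have two hydrogens each, and the drawing gives `[BH2:5][NH2:9]`, with the formal charges gone. B5-N9 is drawn as a single bond on both sides of the arrow. Do the hydrogens balance? Yes: the two that ammonia-borane gives up are the two that the imine takes on. All of these changes belong to the same step, which passes through one saddle point.

How high is the barrier for that step? Each number in a solvent rests on single points at the gas-phase geometries, in electronic energy at B3LYP-D3(BJ)/def2-SVP, and is set against the gas phase; the barrier is counted from the complex of the two partners; up to 0.5 kcal/mol counts as about the same. For this exchange of hydrogens the calculation gives a barrier of 19.1 kcal/mol in the gas phase. Acetonitrile raises the barrier by 4.7 kcal/mol in the conductor-like model and raises it by 5.5 kcal/mol in SMD. Toluene raises the barrier by 2.7 kcal/mol in the conductor-like model and raises it by 3.0 kcal/mol in SMD. Acetonitrile leaves the barrier 2.0 kcal/mol above where toluene leaves it, both in the conductor-like model. The charges are IAO charges. The named atoms are H5 and H9, the two hydrogens, with B5, N9, N8 and C4 as drawn; H9-N9 and B5-H5 break there, H9-N8 and H5-C4 form, and C4-N8 drops to a single bond. The named atoms bear about as much charge, whatever its sign, at the transition state as at the reactant end of the path. In every 100 steps computed alike whose named atoms bear about as much charge, signs aside, at the transition state, acetonitrile in the conductor-like model lowers the barrier in 47, raises it in 18 and leaves it about the same in 35: this step belongs to the 18 with the higher barrier; in SMD acetonitrile raises this step's barrier.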